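The frontier orbital energies of the two molecules are the place to begin in this case, and the molecules themselves come with the reaction: `CC(=O)[C:7](C)=[N+:5]=[N-:6].C1CC1[N:9]=[CH2:1]>>CC(=O)[C@:7]1(C)[N:5]=[N:6][N:9](C2CC2)[CH2:1]1`. As drawn, from left to right, this step is a 1,3-dipolar cycloaddition of a diazo compound to an imine. Partner A is `CC(=O)[C:7](C)=[N+:5]=[N-:6]`, which bears N5, N6 and C7, and partner B is `[CH2:1]=[N:9]C1CC1`, which bears C1 and N9. Partner A has the HOMO of partner A at -6.5 eV at B3LYP-D3(BJ)/def2-SVP and the LUMO of partner A at -2.0 eV at B3LYP-D3(BJ)/def2-SVP. Partner B has the HOMO of partner B at -7.0 eV at B3LYP-D3(BJ)/def2-SVP and the LUMO of partner B at -0.3 eV at B3LYP-D3(BJ)/def2-SVP. Which pairing of a filled orbital with an empty one lies closer? In the calculation, the gap from the HOMO of partner B to the LUMO of partner A at B3LYP-D3(BJ)/def2-SVP, 5.0 eV, is smaller than the gap from the HOMO of partner A to the LUMO of partner B at B3LYP-D3(BJ)/def2-SVP, 6.2 eV.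

Those orbital energies say nothing yet about the bonds, and for these the drawing is the guide. C7 bears a methyl group and an acetyl group, and it continues into the diazo unit N5 and N6, where the formal charges sit. C1 is an unsubstituted methylene end, double-bonded to N9, and N9 bears a cyclopropyl group. Two bonds form, C7-C1 and N6-N9, and they close a ring of five atoms: C7, N5, N6, N9 and C1. C7-N5 drops to a single bond, and so does C1-N9. The formal charges are absent from the product.

Two terms need fixing for what comes: by bond order is meant the Wiberg bond order in the IAO basis, by charge the IAO charge, at B3LYP-D3(BJ)/def2-SVP. The drawing leaves several matters open. How long are the new bonds at the transition state, how far has each come, and which has come further? Which way does charge move? How high is the barrier, and where does the step end?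

The optimised transition state has lengths of 2.04 Å for C7-C1 and 2.12 Å for N6-N9 at the transition state. Next come C7-C1 measuring 1.55 Å at the product end of the path and N6-N9 measuring 1.36 Å. In bond order, the saddle point shows a bond order of 0.47 for C7-C1 at the transition state and a bond order of 0.36 for N6-N9. C7-C1 has covered 49% of the way to its product bond order, and N6-N9 has covered 31% of the way to its product bond order. At the transition state, C7-C1 is further along than N6-N9. The remaining bonds of the reacting ring carry a bond order of 1.11 for C7-N5 at the transition state, a bond order of 1.47 for C1-N9 and a bond order of 2.30 for N5-N6.

Where does this point lie between the two ends? On average the two forming bonds stand at 40% of their change in bond order. The transition state is early, and the path has a single stage. The calculation assigns a synchronicity of 0.77 at the transition state.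

As for the movement of charge, partner A has given up 0.10 e of charge at the transition state, and partner B has taken up 0.10 e of charge at the transition state.

The energies remain. Unless the sentence names something else, read every energy as electronic energy at ωB97M-V/def2-TZVP on geometries from B3LYP-D3(BJ)/def2-SVP in the gas phase and every barrier as measured from the separated molecules. The calculation puts the ascent at a 20.2 kcal/mol barrier above the separated molecules, in electronic energy at ωB97M-V/def2-TZVP//B3LYP-D3(BJ)/def2-SVP in the gas phase. For the whole step it returns a reaction energy that comes to -24.2 kcal/mol between the separate, relaxed molecules of the two sides, in electronic energy at ωB97M-V/def2-TZVP//B3LYP-D3(BJ)/def2-SVP in the gas phase.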